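A bromine atom sits directly on one reacting carbon, and an ethyl group stands one carbon away from the other, in `CCC=[C:7]=[O:4].O=[C:8]=[CH:5]Br>>CC/C=[C:7]1\[O:4][C:8](=O)[C@H:5]1Br`. The step drawn here, read from left to right, is a [2+2] cycloaddition of two ketenes to a 4-alkylidene beta-lactone (the diketene type).

One molecule, `CCC=[C:7]=[O:4]`, is ethylketene. Its middle carbon, C7, has two double bonds, one to O4 and one to a carbon that bears the ethyl group and a hydrogen. That neighbouring carbon stays outside the list of bonds that change, and its double bond to C7 stands on both sides of the arrow. The other molecule, `O=[C:8]=[CH:5]Br`, is bromoketene. Its middle carbon, C8, has a double bond to an unlabelled oxygen and a double bond to C5, and C5 carries the bromine and a hydrogen.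

The two double bonds that react are C7-O4 in ethylketene and C5-C8 in bromoketene. Two bonds form. C5-C7 forms between the bromine-bearing carbon and the middle carbon of ethylketene. C8-O4 forms between the middle carbon of bromoketene and the oxygen of ethylketene. C5-C8 drops to a single bond, and C7-O4 drops to a single bond. Neither molecule loses an atom, and the carbon-bromine bond stays in place.

New in the product is a four-membered ring of C5, C7, O4 and C8. C5 now bears ring bonds to C7 and C8 beside its bromine and hydrogen, and it is drawn with a defined configuration. C8 is a ring carbonyl carbon, O4 is the ring oxygen, and C7 bears the double bond outside the ring.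

The geometries come from B3LYP-D3(BJ)/def2-SVP; the barriers, electronic energies in the gas phase, count from the separated molecules. This step's barrier is 16.5 kcal/mol at B3LYP-D3(BJ)/def2-SVP and 17.1 kcal/mol at B3LYP-D3(BJ)/def2-TZVP: it moves by +0.6 kcal/mol. That move has a median of +2.5 kcal/mol in its class (266 steps computed alike) and runs from +1.2 kcal/mol to +3.4 kcal/mol in eight of ten: this step lies under the lower end of that span. The barrier at B3LYP-D3(BJ)/def2-SVP with the class's median added came within 1.3 kcal/mol of the barrier at B3LYP-D3(BJ)/def2-TZVP in eight of ten or more of these steps: allow for as much on a next step of the class. On this step itself 16.5 kcal/mol with the median added gives 19.0 kcal/mol, 1.9 kcal/mol from the 17.1 kcal/mol at B3LYP-D3(BJ)/def2-TZVP: outside that allowance.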